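The first partner, `C/[N+:2]([CH2-:4])=[CH:7]/C#N`, carries a formal positive charge on N2 and a formal negative charge on the methylene carbon C4. N2 bears a methyl group and is drawn with a double bond to C7, and C7 in turn carries a cyano group and one hydrogen. The three atoms C4, N2 and C7 make up the reacting unit of this molecule, with the two carbons at its ends. The second partner, `FC(F)(F)C(F)(F)[CH:9]=[CH2:1]`, is a terminal alkene. C1 is its unsubstituted methylene end, and C9 bears the pentafluoroethyl group, a difluoromethylene unit that ends in a trifluoromethyl group.

The product `C[N:2]1[CH2:4][C@H:9](C(F)(F)C(F)(F)F)[CH2:1][C@H:7]1C#N` is a saturated ring of five atoms, one nitrogen and four carbons. Reading around it shows what has to happen. C7 is joined to C1 and C4 is joined to C9, so the cyano-bearing carbon meets the methylene end of the alkene, and the methylene carbon of the first partner meets the carbon with the fluorinated chain. The bond C7-C1 forms and the bond C4-C9 forms. The bond C1-C9 drops to a single bond, and so does the bond N2-C7. The formal charges on N2 and C4 are gone in the product, and both C7 and C9 have become stereocentres. The transition state located for this pairing has the endo shape.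

Three questions remain open after this reading. How long are the two new bonds at the reactant end of the path, and what does the system cost in energy there? Where on the path does the transition state lie, and how high is it? Do C7-C1 and C4-C9 change together or one after the other?

Two conventions are needed to follow the path: bond orders are Wiberg bond orders in the IAO basis, and the level is B3LYP-D3(BJ)/def2-SVP in the gas phase and the energies are given in electronic energy, unless something else is named; a barrier is counted from the complex of the two partners.

The place to begin is the reactant end, with the two carbon-carbon distances between the partners and the bond orders that go with them. In the calculation, 3% into the stretch of the path in which the bonds change, the electronic energy at B3LYP-D3(BJ)/def2-SVP in the gas phase stands at 1.3 kcal/mol above the complex of the two partners; C7-C1 is 2.79 Å long (bond order 0.09), C4-C9 is 2.76 Å long (0.08).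

The next thing to locate is the top of the profile. According to the computed path, the transition state lies at 38% of the stretch of the path in which the bonds change. The height of that point comes out as a barrier in electronic energy above the complex of the two partners at B3LYP-D3(BJ)/def2-SVP in the gas phase that comes to 3.4 kcal/mol. A single-point energy on the same geometries yields a barrier in electronic energy above the complex of the two partners at ωB97M-V/def2-TZVP//B3LYP-D3(BJ)/def2-SVP in the gas phase that comes to 4.6 kcal/mol.

Beyond the top, the same two distances and bond orders are the quantities to watch, along with the energy on the product side of the saddle point. There, 48% into the stretch of the path in which the bonds change, the electronic energy at B3LYP-D3(BJ)/def2-SVP in the gas phase stands at 2.6 kcal/mol above the complex of the two partners; C7-C1 is 2.30 Å long (bond order 0.39), C4-C9 is 2.28 Å long (0.38).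

What is left is the sequence of the two new bonds, which is judged over the whole stretch. On that question the calculation finds that along the path C7-C1 and C4-C9 change together.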